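Every ring and every bond survives the step intact, and the end of each molecule is drawn exactly as its start. The step, each time, is the passage of two linked aromatic rings through a common plane. Both cases appear here: `c1cc(ccc1)-c1c(-c2occc2)[n:5]([c:8](-[c:9]2[c:4]3c(cc[cH:3]2)cccc3)[cH:7]1)[CH2:2]C(O)=O`, molecule A, whose moving part C8-C9 joins a pyrrole ring to a naphthalene unit, and `C(Oc1c[c:15](CN)[c:13](-[n:12]2[c:17]3[n:11]cc(NCc4ccc(cc4)CC)cc3n[cH:10]2)[cH:14]c1)C`, molecule B, whose moving part N12-C13 joins the imidazole ring of a fused imidazopyridine to a benzene ring. Both energies and geometries stem from OrbMol v2 (a neural network potential). At the moving part the drawings are alike in one respect: each axis leaves an azole ring and ends on a benzene ring, which in molecule A belongs to the naphthalene. They differ in the azole atom of the axis, a carbon in molecule A and a nitrogen in molecule B. Of the four atoms beside the axis of molecule A, C7 bears a hydrogen, N5 bears a methylene carbon, C3 bears a hydrogen and C4 belongs to a fused ring. Next to the axis of molecule B, C17 belongs to a fused ring, C10 bears a hydrogen, C15 bears a methylene carbon and C14 bears a hydrogen. These molecules differ in more than the groups beside the axis. Molecule A also carries a furan ring, a phenyl ring and a carboxylic acid on its methylene carbon, while molecule B also carries an ethoxy group, an amine on its methylene carbon and an ethylbenzylamino chain on the pyridine ring. Each path runs from a first minimum, through a transition state, to a second minimum, and the neighbours of the axis meet in pairs on the way. At the saddle point N5 of molecule A faces C3 and C7 faces C4. The angle between the two ring planes of molecule A reads 8° at the saddle point, against about 70° in the first minimum and about 80° in the second minimum. Where N5 of molecule A passes C3, the nearest approach is H2···H3 at 1.81 Å. C2-N5 of molecule A turns as well on the way. At the transition state C17 of molecule B faces C14 and C10 faces C15. The twist about N12-C13 of molecule B is about 55° in the first minimum, 4° in the transition state and about 70° in the second minimum. On the edge where C17 of molecule B faces C14, the closest contact at the saddle point is N11···H14 at 2.08 Å. The measure is gas-phase electronic energy, from the starting form. The turn about C8-C9 demands a climb of 16.0 kcal/mol to the saddle point for molecule A. Each barrier comes from one starting conformer only. End minus start of molecule A comes to 0.1 kcal/mol, and the two count as level. The turn about N12-C13 takes a 7.8 kcal/mol barrier for molecule B. The end of molecule B lies 1.5 kcal/mol above the start. Molecule B passes over a barrier 8.2 kcal/mol lower than that of molecule A. That comparison rests on the saddle points alone, each read against its own starting form. The potential stands in for ωB97M-V with def2-TZVPD. Both paths lead through the edge pairings given above. One saddle point was computed per molecule, and others may exist.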